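Take the drawn bicycle and look at what sits on the reacting atoms: `C[C@@H]1[C@@H](C)[C@H:6]2[CH:5]=[N:4][C@:1]1(C)[N:3]=[N:8]2>>C[C@@H]1[C@@H](C)[CH:6]=[CH:5][N:4]=[C:1]1C.[N:8]#[N:3]`. C1 and C6 are the bridgeheads, joined by three bridges of two atoms each. C1 has no hydrogen: it carries a methyl group, N3, N4 and a ring carbon that itself bears a methyl group. C6 carries a hydrogen, N8, C5 and the other methyl-bearing ring carbon. One bridge is N3 and N8, held by a double bond. A second is C5 and N4, again a double bond, with one hydrogen on C5. The third is the pair of carbons with their methyl groups.

Reading the two sides against each other, C1-N3 and N8-C6 break. N3-N8 rises to a triple bond and leaves as dinitrogen. C1-N4 rises to a double bond, C5-N4 drops to a single bond, and C6-C5 rises to a double bond. What stays behind is a six-membered ring with one nitrogen and the two methyl-bearing ring carbons still in place. The step drawn here, read from left to right, is a retro-Diels-Alder loss of dinitrogen from the bicyclic adduct of an azine and an alkene.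

For anyone who plans with computed numbers, a barrier comes attached to the name of a level. The saddle point and the minima on both sides were optimised at B3LYP-D3(BJ)/def2-SVP; every other level here is a single point on those structures. How high is the barrier at each level? How far does each value stand from the one at the level of the optimisation? And what does each level give for the whole step? A word on bookkeeping: unless something else is named, an energy here is an electronic energy at B3LYP-D3(BJ)/def2-SVP in the gas phase, and a barrier is counted from the reactant at its lowest located minimum.

The loss of dinitrogen from the optimised structures costs a 7.2 kcal/mol barrier in electronic energy above the reactant at its lowest located minimum at B3LYP-D3(BJ)/def2-SVP in the gas phase. On those same structures the calculation gives a 6.7 kcal/mol barrier in electronic energy above the reactant at its lowest located minimum at B3LYP/6-31G(d)//B3LYP-D3(BJ)/def2-SVP in the gas phase. The next single point yields a 10.0 kcal/mol barrier in electronic energy above the reactant at its lowest located minimum at M06-2X/6-31G(d)//B3LYP-D3(BJ)/def2-SVP in the gas phase. A further one comes out with a 9.8 kcal/mol barrier in electronic energy above the reactant at its lowest located minimum at PBE0-D3(BJ)/def2-TZVP//B3LYP-D3(BJ)/def2-SVP in the gas phase. The single point that closes the series has a 10.6 kcal/mol barrier in electronic energy above the reactant at its lowest located minimum at ωB97M-V/def2-TZVP//B3LYP-D3(BJ)/def2-SVP in the gas phase.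

Now the whole step, from the bicycle to the two products. The optimised structures lead to a reaction energy in electronic energy between the separate, relaxed molecules of the two sides at B3LYP-D3(BJ)/def2-SVP in the gas phase that comes to -31.5 kcal/mol. The first single point has a reaction energy in electronic energy between the separate, relaxed molecules of the two sides at B3LYP/6-31G(d)//B3LYP-D3(BJ)/def2-SVP in the gas phase that comes to -35.3 kcal/mol. The next one carries a reaction energy in electronic energy between the separate, relaxed molecules of the two sides at M06-2X/6-31G(d)//B3LYP-D3(BJ)/def2-SVP in the gas phase that comes to -30.3 kcal/mol. Then comes a reaction energy in electronic energy between the separate, relaxed molecules of the two sides at PBE0-D3(BJ)/def2-TZVP//B3LYP-D3(BJ)/def2-SVP in the gas phase that comes to -27.7 kcal/mol. The series closes with a reaction energy in electronic energy between the separate, relaxed molecules of the two sides at ωB97M-V/def2-TZVP//B3LYP-D3(BJ)/def2-SVP in the gas phase that comes to -34.5 kcal/mol.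

Back to the barrier, with each single point set against the level of the optimisation. To begin with, going from B3LYP-D3(BJ)/def2-SVP to B3LYP/6-31G(d)//B3LYP-D3(BJ)/def2-SVP, in electronic energy in the gas phase, moves the barrier, counted from the reactant at its lowest located minimum, by 0.5 kcal/mol, which counts as about the same. Next, going from B3LYP-D3(BJ)/def2-SVP to M06-2X/6-31G(d)//B3LYP-D3(BJ)/def2-SVP, in electronic energy in the gas phase, raises the barrier, counted from the reactant at its lowest located minimum, by 2.8 kcal/mol. Then, going from B3LYP-D3(BJ)/def2-SVP to PBE0-D3(BJ)/def2-TZVP//B3LYP-D3(BJ)/def2-SVP, in electronic energy in the gas phase, raises the barrier, counted from the reactant at its lowest located minimum, by 2.6 kcal/mol. Finally, going from B3LYP-D3(BJ)/def2-SVP to ωB97M-V/def2-TZVP//B3LYP-D3(BJ)/def2-SVP, in electronic energy in the gas phase, raises the barrier, counted from the reactant at its lowest located minimum, by 3.4 kcal/mol.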